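How far along its path does the saddle point of this step lie, `CC(=O)/[CH:2]=[N+:4](/C)[O-:3].O=C[CH:8]=[CH2:5]>>CC(=O)[C@H:2]1[N:4](C)[O:3][CH2:5][C@@H:8]1C=O`, and does it go with the other steps of its class?

Let us start with the bonds that have to be made, C2-C8 and O3-C5. In the same step, C2-N4 drops to a single bond and C8-C5 drops to a single bond. As drawn, from left to right, this step is a 1,3-dipolar cycloaddition of a nitrone to an alkene.

Now take the two molecules in turn and read what each one carries at its reacting atoms. The nitrone is `CC(=O)/[CH:2]=[N+:4](/C)[O-:3]`. Its carbon, C2, bears one hydrogen and an acetyl group, so a ketone carbonyl stands directly next to a reacting atom. N4 carries a methyl group and the formal positive charge. O3, bonded to N4, carries the formal negative charge. Those three atoms, C2, N4 and O3, are the part of the nitrone that the new bonds reach or pass through.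

The alkene is `O=C[CH:8]=[CH2:5]`. C5 is its methylene end, with two hydrogens and no other group. C8 bears one hydrogen and an aldehyde group, so another carbonyl stands directly next to a reacting atom.

Next, follow the labels into the product, `CC(=O)[C@H:2]1[N:4](C)[O:3][CH2:5][C@@H:8]1C=O`. C2 is now bonded to C8, and O3 is now bonded to C5. Walk round from C2 and you meet N4, O3, C5 and C8, and then you are back at C2, so one ring has closed through these atoms. Each group has stayed where it was: the acetyl group on C2, the aldehyde group on C8 and the methyl group on N4. The two carbons that carry the carbonyl groups are therefore bonded to each other. C5 is a methylene group between O3 and C8. The product is drawn with no formal charge on N4 or O3, and C2 and C8 each keep one hydrogen and are drawn with a defined configuration.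

Between the two ends stands the saddle point. There the reacting atoms C2, N4, O3, C5 and C8 form a ring of five atoms, and the transition state is endo.

How far a bond has come means the share that it has made of its change in Wiberg bond order between the path's two ends; energies are electronic, at B3LYP-D3(BJ)/def2-SVP, in the gas phase, counted from the complex of the two partners. 11.5 kcal/mol up to the saddle point, -16.9 kcal/mol from end to end of the path. The saddle point in numbers: C2-C8 2.33 Å (bond order 0.29) and O3-C5 1.82 Å (bond order 0.54). At the saddle point the two forming bonds have come 42% of their way on the mean; its class, 415 steps computed alike, has a median of 39%, with eight of ten from 30% to 42%: this step lies at the upper edge of that span, within a point of its end. These steps split at their median reaction energy, -20.9 kcal/mol: the more downhill half has its saddle points at a median of 37%, the other half at 41%: in this class the bonds have come less far at the saddle points of the more downhill steps; this step is of the less downhill half. Three classes computed alike, in the order of their median reaction energies, each with that median and with the median of how far the bonds have come at its saddle points: a diimide reduction of an alkene, 222 steps: -71.4 kcal/mol, 21%; this step's class, 415 steps: -20.9 kcal/mol, 39%; a [2+2] cycloreversion of a beta-lactam to an alkene and an isocyanate, 34 steps: +13.8 kcal/mol, 66%. In this step's class the bonds have come within 9 points of the class's median in eight of ten or more of the steps: so much to allow for on a next step of the class; less far the more downhill that next step is.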